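`C[N:9]=[N+:2]=[N-:8].O=[N+]([O-])c1cccc([C:1]#[CH:7])c1>>C[n:9]1[n:2][n:8][c:1](-c2cccc([N+](=O)[O-])c2)[cH:7]1`

`C[N:9]=[N+:2]=[N-:8].c1coc([C:1]#[CH:7])n1>>C[n:9]1[n:2][n:8][c:1](-c2ncco2)[cH:7]1`

Taken from left to right as drawn, the one reaction is a 1,3-dipolar cycloaddition of an azide to an alkyne and so is the other.

The 3-nitrophenyl member and the oxazol-2-yl member start from the same azide, `C[N:9]=[N+:2]=[N-:8]`, whose methyl group stands on N9. On each left-hand side, this azide is paired with an alkyne that carries a hydrogen on C7 and a ring substituent on C1. Each right-hand side is a single molecule built on a ring of five atoms, which runs N9, N2, N8, C1, C7 and closes back onto N9.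

Two bonds are new on the right-hand side: N9-C7 and N8-C1. The triple bond between C7 and C1 is gone, and these two atoms are neighbours in the ring. The open chain N9, N2, N8 is gone as well, along with its formal charges on N2 and N8, and its three atoms are now consecutive ring members.

The one group changed from member to member stands on C1, an atom whose bonds change, on both sides of the reaction: on the alkyne carbon at the left and on the ring carbon at the right. In the 3-nitrophenyl member, it is a six-membered carbon ring bonded to C1, and its nitro group stands meta to that link. In the oxazol-2-yl member, it is a five-membered ring bonded to C1 through the carbon between its ring oxygen and ring nitrogen.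

Both reaction energies are defined alike: the difference between the separate, relaxed molecules of the two sides, with the left-hand side subtracted; the four numbers rest on the structures optimised at B3LYP-D3(BJ)/def2-SVP; neither the kind of energy nor the medium changes: each number is an electronic reaction energy in the gas phase; lower means further towards the negative; at 1.0 kcal/mol or less apart, two reaction energies are too close to call.

At B3LYP/def2-SVP, -72.2 kcal/mol is computed as the reaction energy of the 3-nitrophenyl member, -73.5 kcal/mol as that of the oxazol-2-yl member; the two differ by 1.3 kcal/mol, with the oxazol-2-yl member the lower.

Taken at B3LYP-D3(BJ)/def2-SVP, the reaction energy is -77.6 kcal/mol in the 3-nitrophenyl member's case and -78.3 kcal/mol in the oxazol-2-yl member's; the two differ by 0.7 kcal/mol: too close to call.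

The oxazol-2-yl member's reaction energy less the 3-nitrophenyl member's equals the energy of an exchange on paper, in which the oxazol-2-yl member's reaction runs forwards and the 3-nitrophenyl member's backwards.

Between B3LYP/def2-SVP and B3LYP-D3(BJ)/def2-SVP the shifts in reaction energy are -5.4 kcal/mol for the 3-nitrophenyl member, -4.8 kcal/mol for the oxazol-2-yl member; the difference between the two changes by 0.6 kcal/mol, from -1.3 kcal/mol to -0.7 kcal/mol.

The count for this class covers 420 pairs built from 327 reactions: the median shift of a reaction energy is 6.4 kcal/mol in size, the median change of a difference 0.5 kcal/mol; eight in ten differences change by 1.0 kcal/mol or less; for the 267 pairs that can be ranked at B3LYP/def2-SVP, the ranking at B3LYP-D3(BJ)/def2-SVP is the same in 229, reversed in 3 and too close to call in 35; this pair was itself counted.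

Looking ahead to the next pair of this class, no correction is applied: the difference at B3LYP/def2-SVP is taken over at B3LYP-D3(BJ)/def2-SVP, and eight times out of ten that misses by 1.0 kcal/mol or less; the lower member stays the lower in 229 of 267 pairs that can be ranked; single reaction energies are shifted at least twice as much, 6.4 kcal/mol against 0.5 kcal/mol in the median; the accuracy of either level is not what these counts test.

Carried over unchanged, this pair's difference would be off by 0.6 kcal/mol, within the 1.0 kcal/mol allowed; the ranking that can be given at B3LYP/def2-SVP, with the oxazol-2-yl member lower, is too close to call at B3LYP-D3(BJ)/def2-SVP.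

How often such an estimate holds was counted on some computed cases of the class; for further cases it may hold less often.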